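`CN(C)[CH:7](C)[CH2:9][C:6](C)=O`

At the saddle point the reacting atoms C6, H7, C7 and C9 form a ring of four atoms, and every bond that changes lies within it. The starting molecule `CN(C)[CH:7](C)[CH2:9][C:6](C)=O` carries the dimethylamino group, a methyl group and H7 on C7. The methylene carbon C9 links C7 to the carbonyl carbon C6, which bears a methyl group of its own. In the step written as `CN(C)[CH:7](C)[CH2:9][C:6](C)=O>>C[CH:6]=O.CN(C)[C:7](C)=[CH2:9]`, C9-C6 breaks and the chain is cut into two fragments. H7 changes its partner in the same step: C7-H7 breaks and C6-H7 forms. C6 leaves as the carbonyl carbon of `CC=O`. C7 and C9 stay joined, and C7-C9 rises to a double bond in `[CH2:9]=[C:7](C)N(C)C`, where C7 still holds the dimethylamino group and C9 is a terminal methylene end.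

Two bonds break and one bond forms inside this ring. How high is the barrier of such a step, and what does it come to when other levels are applied to the same stationary points? For the energies a convention is needed: what follows is electronic energy at B3LYP-D3(BJ)/def2-SVP in the gas phase wherever nothing else is named, with each barrier counted from the minimum at the reactant end of the path. On the structures optimised in this way, the fragmentation has a barrier of 54.1 kcal/mol in electronic energy above the minimum at the reactant end of the path at B3LYP-D3(BJ)/def2-SVP in the gas phase. The two fragments lie at a 13.9 kcal/mol reaction energy in electronic energy between the minima at the two ends of the path at B3LYP-D3(BJ)/def2-SVP in the gas phase.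

The remaining levels are single points on these optimised structures. The next of them yields a barrier of 58.7 kcal/mol in electronic energy above the minimum at the reactant end of the path at M06-2X/def2-TZVP//B3LYP-D3(BJ)/def2-SVP in the gas phase. Set against the geometry's own level, going from B3LYP-D3(BJ)/def2-SVP to M06-2X/def2-TZVP//B3LYP-D3(BJ)/def2-SVP, in electronic energy in the gas phase, raises the barrier, counted from the minimum at the reactant end of the path, by 4.5 kcal/mol. For the products this level gives a 15.8 kcal/mol reaction energy in electronic energy between the minima at the two ends of the path at M06-2X/def2-TZVP//B3LYP-D3(BJ)/def2-SVP in the gas phase. The third level assigns the saddle point a barrier of 58.7 kcal/mol in electronic energy above the minimum at the reactant end of the path at ωB97M-V/def2-TZVP//B3LYP-D3(BJ)/def2-SVP in the gas phase. Its products are found at a 16.9 kcal/mol reaction energy in electronic energy between the minima at the two ends of the path at ωB97M-V/def2-TZVP//B3LYP-D3(BJ)/def2-SVP in the gas phase. As for the shift, going from B3LYP-D3(BJ)/def2-SVP to ωB97M-V/def2-TZVP//B3LYP-D3(BJ)/def2-SVP, in electronic energy in the gas phase, raises the barrier, counted from the minimum at the reactant end of the path, by 4.6 kcal/mol.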